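In `Fc1ccccc1[C:2]#[N+:7][S-:8]`, C2 carries a fluorophenyl ring and is triply bonded to N7, which bears a formal positive charge, while S8, attached to N7, ends the chain with a formal negative charge. In `CO[CH:6]=[CH2:9]`, C6 carries the methoxy group and is doubly bonded to C9, a methylene end. The two molecules meet in `Fc1ccccc1[C:2]#[N+:7][S-:8].CO[CH:6]=[CH2:9]>>CO[C@@H:6]1[C:2](c2ccccc2F)=[N:7][S:8][CH2:9]1`. As drawn, from left to right, this step is a 1,3-dipolar cycloaddition of a nitrile sulfide to an alkene. Two bonds form, C2-C6 and S8-C9. C6-C9 drops to a single bond, and C2-N7 stands as a double bond in the product. The product is a five-membered ring, with the fluorophenyl ring and the methoxy group on neighbouring carbons.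

How high is the saddle point of this step? And which number should carry the name of the barrier, when one saddle point can be quoted in several kinds of energy and from two starting points? To fix the terms, barriers are counted from the separated molecules; unless something else is named they are given in electronic energy, in the gas phase, at ωB97M-V/def2-TZVP//B3LYP-D3(BJ)/def2-SVP. The calculation places the saddle point at a barrier in electronic energy above the separated molecules at ωB97M-V/def2-TZVP//B3LYP-D3(BJ)/def2-SVP in the gas phase that comes to 13.0 kcal/mol.

What happens to this number as the kind of energy changes? Zero-point energy comes next, with a barrier in electronic energy with zero-point energy above the separated molecules at ωB97M-V/def2-TZVP//B3LYP-D3(BJ)/def2-SVP in the gas phase that comes to 13.7 kcal/mol. The enthalpy entry is a barrier in enthalpy above the separated molecules at ωB97M-V/def2-TZVP//B3LYP-D3(BJ)/def2-SVP in the gas phase that comes to 13.3 kcal/mol. The free energy of activation is the difference in Gibbs free energy between the transition state and the reactants in their standard state, the quantity that enters the rate constant in transition state theory. The harmonic treatment yields a barrier in free energy (harmonic, 1 atm) above the separated molecules at ωB97M-V/def2-TZVP//B3LYP-D3(BJ)/def2-SVP in the gas phase that comes to 26.4 kcal/mol. Treating the low modes after Grimme yields a barrier in free energy (low modes after Grimme, 1 atm) above the separated molecules at ωB97M-V/def2-TZVP//B3LYP-D3(BJ)/def2-SVP in the gas phase that comes to 27.0 kcal/mol. The other standard state brings a barrier in free energy (harmonic, 1 M) above the separated molecules at ωB97M-V/def2-TZVP//B3LYP-D3(BJ)/def2-SVP in the gas phase that comes to 24.6 kcal/mol for the harmonic treatment and a barrier in free energy (low modes after Grimme, 1 M) above the separated molecules at ωB97M-V/def2-TZVP//B3LYP-D3(BJ)/def2-SVP in the gas phase that comes to 25.1 kcal/mol for the low modes.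

From where, then, is the count to start? The calculation arrives at a barrier in electronic energy above the complex of the two partners at ωB97M-V/def2-TZVP//B3LYP-D3(BJ)/def2-SVP in the gas phase that comes to 19.5 kcal/mol. The same zero yields a barrier in free energy (low modes after Grimme, 1 M) above the complex of the two partners at ωB97M-V/def2-TZVP//B3LYP-D3(BJ)/def2-SVP in the gas phase that comes to 21.2 kcal/mol. Counted from the complex of the two partners the barrier in electronic energy at B3LYP-D3(BJ)/def2-SVP in the gas phase is 8.7 kcal/mol higher than counted from the separated molecules. Keep basis-set superposition in mind: with a double-zeta basis, partners that sit close use each other's basis functions, so the complex and the saddle point both come out a few kcal/mol too low relative to the separated molecules.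

Where does the step lead? The step ends with a reaction energy of -39.2 kcal/mol in electronic energy between the minima at the two ends of the path at ωB97M-V/def2-TZVP//B3LYP-D3(BJ)/def2-SVP in the gas phase. The geometry level gives a reaction energy of -28.8 kcal/mol in electronic energy between the minima at the two ends of the path at B3LYP-D3(BJ)/def2-SVP in the gas phase.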